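A: Take `C[C@@:6]1([C:9](N)=O)[C:7](=O)[C@H:1]1N` as drawn. It is a cyclopropanone: a three-membered carbon ring made of C6, C7 and C1. C7 is the ring carbonyl carbon. C6 carries a methyl group and the amide carbon C9, and C9 in turn carries an oxygen and an amino group. C1 carries a hydrogen and an amino group. Written with labels, the molecule is `C[C@@:6]1([C:9](N)=O)[C:7](=O)[C@H:1]1N`.

B: Both C6 and C1 are drawn as stereocentres. We mean to lay two computed steps end to end. What is a label worth from one step to the next?

A: That comes before anything else. The labels are carried from one step into the next, so that an atom has one label throughout. Where a molecule has several like atoms, which of them gets the label is our convention, no finding. From the first structure to the last, by the labels: C9-C1 is there at the end and was not at the start; C7-C1 and C9-C6 were there at the start and are not at the end; C7-C9 forms and breaks again on the way.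

B: Which molecule stands between the two outer structures, and what does each step cost?

A: Begin with the first step. In step 1 C7-C9 forms and C7-C1 and C9-C6 break. The ring bond C7-C1 breaks, and with it the three-membered ring opens. C9-C6 breaks and C7-C9 forms: the amide group is on C6 in the reactant and on C7 in the product. C6-C1 rises to a double bond. That gives `C/C(=C\N)C(=O)C(N)=O`, with labels `C/[C:6]([C:7](=O)[C:9](N)=O)=[CH:1]\N`.

B: An open chain, then. C7 is a ketone carbon between C6 and the amide carbon C9, which puts two carbonyl groups side by side. C1 is an alkene carbon with a hydrogen and the amino group. Neither C6 nor C1 is a stereocentre in this drawing; what the drawing fixes is the geometry of the double bond. Does any atom beyond these four carbons change its neighbours?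

A: As drawn, none. The methyl group stays on C6, the amino group on C1, and each oxygen on its own carbon.

B: How high is the barrier?

A: The conventions come in here. What is given here are electronic energies, without zero-point or thermal corrections, at B3LYP-D3/TZVP in the gas phase, and a barrier counts from the molecule before its step, optimised on its own. The energies are the RGD1 data set's own, at B3LYP-D3/TZVP; the set tied each saddle point to its reaction by a trained classifier and reports no path followed from any of them at a DFT level; bond orders and charges are ours, at B3LYP-D3(BJ)/def2-SVP on its geometries. The data set lists step 1 in the opposite direction: there the side told here as the reactant is listed as the product, and the barrier told here is counted from the data set's own energies of the saddle point and of that side. For this ring opening the calculation finds a barrier of 57.1 kcal/mol for step 1. Alongside it stands a reaction energy of -39.4 kcal/mol for step 1, and the way back has a reverse barrier of 96.5 kcal/mol for step 1.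

B: At the saddle point the reacting atoms form a ring of four atoms. How far has each bond come there?

A: A word on the measures: the bond orders are of Wiberg's kind, in the IAO basis and the charges are IAO charges, at B3LYP-D3(BJ)/def2-SVP on the data set's geometries. The two breaking bonds show a bond order of 0.67 for C7-C1 at the saddle point of step 1 and a bond order of 0.29 for C9-C6. The forming bond has a bond order of 0.33 for C7-C9, and the remaining one shows a bond order of 1.04 for C6-C1. In distances, that picture has 1.68 Å for C7-C1 and 2.21 Å for C9-C6 and 2.02 Å for C7-C9.

B: On to the second step. In its reactant the amide carbon C9 sits on C7, C7 is singly bonded to C6, and C6 is doubly bonded to C1. What changes?

A: In step 2 C9-C1 forms and C7-C9 breaks. The amide group is on C7 in the reactant and on C1 in the product. C7-C6 rises to a double bond, and C6-C1 drops to a single bond. The result is `CC(=C=O)[C@@H](N)C(N)=O`, with labels `C[C:6](=[C:7]=O)[C@@H:1](N)[C:9](N)=O`.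

B: C7 has two neighbours there, its oxygen and C6, and is doubly bonded to each: a ketene. C6 carries the methyl group and C1. C1 has four unlike substituents, namely a hydrogen, the amino group, C9 and C6, and it is drawn as a stereocentre. The molecule is an open chain as drawn. The methyl group, the amino groups and the oxygens sit where they sat in the reactant of this step. What is the barrier for this amide shift?

A: The amide shift comes with a barrier of 67.3 kcal/mol for step 2. Its energy balance is a reaction energy of 17.5 kcal/mol for step 2, and the reverse direction has a reverse barrier of 49.8 kcal/mol for step 2.

B: Here too the reacting atoms form a ring of four atoms at the saddle point. What do the bonds look like there?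

A: The optimised saddle point has 2.18 Å for C9-C1 and 2.12 Å for C7-C9 at the saddle point of step 2. In bond orders it shows a bond order of 0.32 for C9-C1 and a bond order of 0.33 for C7-C9. The carbon backbone has a bond order of 1.51 for C7-C6 and a bond order of 1.10 for C6-C1.

B: With all three structures on the page, what does the profile look like as a whole?

A: A caution stands in front. This chain is our joining of separate entries of the data set: one entry's product is the next entry's reactant, and its energies in the two entries agree within 0.05 kcal/mol. Whether a molecule would take this road is not something that the numbers say. On a common scale we have the product of step 1 lying 39.4 kcal/mol below the starting molecule.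

B: Now the two barriers side by side.

A: On the barriers: judged by electronic energy, step 2 is the slowest step of this chain: its barrier, 67.3 kcal/mol, is the largest, and it is also the largest rise to any later saddle point. On barrier against height: the slowest step of this chain is not its highest point: step 2 has the largest barrier, and the highest point is the saddle point of step 1.

B: And the last structure.

A: On where it lies: this chain ends 21.9 kcal/mol below the starting molecule. For the second saddle point on the common scale: the product of step 1 lies 39.4 kcal/mol below the starting molecule; step 2's barrier is 67.3 kcal/mol; so its saddle point lies 27.9 kcal/mol above the starting molecule. And for the top of the profile: no point of this chain lies higher than the saddle point of step 1, 57.1 kcal/mol above the starting molecule.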